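The forecaster's first thought on seeing `C=[C:1](/[N:3]=[CH:6]/N)[O:2]O` and `C=[C:1]=[N:3][C@H:6](N)[O:2]O` was of a shift of the hydroperoxy group from one carbon to another across the nitrogen between them. As drawn, C1-O2 breaks and C6-O2 forms. C6 ends with four single bonds, among them those to the amino group and to O2, and C1-N3 becomes a double bond. The reacting atoms C1, N3, C6 and O2 close a ring of four atoms at the transition state.

How costly should such a shift be? The forecaster reasoned that the oxygen could use a second lone pair to bond to C6 while its original bonding pair withdrew toward C1 and N3 (a mistake about the bonding pair, which would have to stay on the oxygen as a lone pair). It thought that this would spare the shift the penalty that a carbon-bound group would pay. The forecaster argued that the small ring and the firmness of the bond to be given up would still count against the shift. It judged that help from the amino group and from the developing cumulated unit would be limited. The forecaster expected a product close in energy to the reactant, and it inferred that the transition state should lie near the middle of the path. The two partial bonds to oxygen were expected to be stretched and alike in length, and the forecaster thought that the breaking one would be slightly the shorter.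

What has to be known before anything else? The geometry of the saddle point. For the bond being made, the optimised structure has a C6-O2 distance of 1.81 Å at the transition state, to be set beside a C6-O2 distance of 1.43 Å at the product end of the path. On this contact, the blind forecast of 1.98 Å for C6-O2 at the transition state was 0.17 Å too long. What of the bond being given up? It starts with a C1-O2 distance of 1.39 Å at the reactant end of the path, and at the saddle point the calculation finds a C1-O2 distance of 1.84 Å at the transition state. The forecast of 1.92 Å for C1-O2 was 0.08 Å too long, which counts as a hit.

Lengths alone do not say how far a bond has changed, and a measure must be fixed for that: bond orders are Wiberg bond orders in the IAO basis and charges are IAO charges, at B3LYP-D3(BJ)/def2-SVP. By that measure, C6-O2 has covered 52% of the way to its product bond order at the transition state, and C1-O2 has covered 56% of the way to its product bond order. The two bonds of the ring that keep their partners can be asked about too: the saddle point shows a C6-N3 bond order of 1.10 and a C1-N3 bond order of 1.64. Where, then, does the saddle point lie on the way from one minimum to the other? In answer, the blind forecast that the transition state would be central holds: this is a central transition state.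

How high is it? A convention comes before any energy: unless something else is named, an energy here is an electronic energy at ωB97M-V/def2-TZVP on geometries from B3LYP-D3(BJ)/def2-SVP in the gas phase, and a barrier is counted from the minimum at the reactant end of the path. Between the two ends, the calculation gives a reaction energy of 13.5 kcal/mol in electronic energy between the minima at the two ends of the path at ωB97M-V/def2-TZVP//B3LYP-D3(BJ)/def2-SVP in the gas phase. At this level, the product lies further above the reactant than the forecaster expected. Does the height depend on the functional? Two other functionals can be asked, one yielding a 51.2 kcal/mol barrier in electronic energy above the minimum at the reactant end of the path at B3LYP-D3(BJ)/def2-SVP in the gas phase. The other yields a 53.9 kcal/mol barrier in electronic energy above the minimum at the reactant end of the path at M06-2X/def2-TZVP//B3LYP-D3(BJ)/def2-SVP in the gas phase. The reference value is a 50.1 kcal/mol barrier in electronic energy above the minimum at the reactant end of the path at ωB97M-V/def2-TZVP//B3LYP-D3(BJ)/def2-SVP in the gas phase. Against that value, the blind forecast of 38.0 kcal/mol for the barrier in electronic energy above the minimum at the reactant end of the path at ωB97M-V/def2-TZVP//B3LYP-D3(BJ)/def2-SVP in the gas phase was 12.1 kcal/mol too low.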